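The question is how high the barrier of the step `[CH:3]#[N+:7][S-:8].C[C:1](c1cccnc1)=[CH2:2]>>C[C@:1]1(c2cccnc2)[S:8][N:7]=[CH:3][CH2:2]1` stands, and which kind of energy that number belongs to. In the first molecule, C3 bears one hydrogen and is triply bonded to N7. N7 carries S8, with a formal positive charge on N7 and a formal negative charge on S8. In the second molecule, C1 carries a methyl group and a pyridine ring and is doubly bonded to the methylene end C2. The new bonds are C3-C2 and S8-C1. C2-C1 drops to a single bond, and C3-N7 drops to a double bond. The product `C[C@@]1(c2cccnc2)CC=NS1` has a five-membered ring with sulfur and nitrogen side by side.

As drawn, from left to right, this step is a 1,3-dipolar cycloaddition of a nitrile sulfide to an alkene.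

The forecaster reasoned that this dipole would react readily through a small frontier orbital gap and a weak and polarizable sulfur terminus, so the barrier should be low. The forecaster reasoned that trading two pi bonds for two sigma bonds would carry a high-energy dipole into a stable heterocycle, so the reaction should be strongly downhill. It thought the relatively weak new carbon-sulfur bond would temper that drop.

For the numbers, what follows is electronic energy at ωB97M-V/def2-TZVP on geometries from B3LYP-D3(BJ)/def2-SVP in the gas phase wherever nothing else is named, with each barrier counted from the separated molecules. The calculation finds a barrier in electronic energy above the separated molecules at ωB97M-V/def2-TZVP//B3LYP-D3(BJ)/def2-SVP in the gas phase that comes to 9.2 kcal/mol. On the height of this saddle point, the blind forecast of 11.0 kcal/mol for the barrier in electronic energy above the separated molecules at ωB97M-V/def2-TZVP//B3LYP-D3(BJ)/def2-SVP in the gas phase came out 1.8 kcal/mol too high, which counts as a hit.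

With zero-point vibration included, the step has a barrier in electronic energy with zero-point energy above the separated molecules at ωB97M-V/def2-TZVP//B3LYP-D3(BJ)/def2-SVP in the gas phase that comes to 10.3 kcal/mol. Thermal terms then lead to a barrier in enthalpy above the separated molecules at ωB97M-V/def2-TZVP//B3LYP-D3(BJ)/def2-SVP in the gas phase that comes to 9.7 kcal/mol.

The free energy of activation is the difference in Gibbs free energy between the saddle point and the separated molecules, at a chosen temperature and standard state.

Treating every mode as harmonic yields a barrier in free energy (harmonic, 1 atm) above the separated molecules at ωB97M-V/def2-TZVP//B3LYP-D3(BJ)/def2-SVP in the gas phase that comes to 21.1 kcal/mol. Handling the low modes after Grimme yields a barrier in free energy (low modes after Grimme, 1 atm) above the separated molecules at ωB97M-V/def2-TZVP//B3LYP-D3(BJ)/def2-SVP in the gas phase that comes to 21.7 kcal/mol. The other standard state comes next, and the harmonic treatment there gives a barrier in free energy (harmonic, 1 M) above the separated molecules at ωB97M-V/def2-TZVP//B3LYP-D3(BJ)/def2-SVP in the gas phase that comes to 19.3 kcal/mol. Its counterpart with the Grimme treatment is a barrier in free energy (low modes after Grimme, 1 M) above the separated molecules at ωB97M-V/def2-TZVP//B3LYP-D3(BJ)/def2-SVP in the gas phase that comes to 19.8 kcal/mol.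

The path ends with a reaction energy in electronic energy between the minima at the two ends of the path at ωB97M-V/def2-TZVP//B3LYP-D3(BJ)/def2-SVP in the gas phase that comes to -45.6 kcal/mol. The geometry method records a reaction energy in electronic energy between the minima at the two ends of the path at B3LYP-D3(BJ)/def2-SVP in the gas phase that comes to -37.3 kcal/mol. The step has a reaction energy in electronic energy between the separate, relaxed molecules of the two sides at ωB97M-V/def2-TZVP//B3LYP-D3(BJ)/def2-SVP in the gas phase that comes to -50.7 kcal/mol. The blind forecast of -46.0 kcal/mol for the reaction energy in electronic energy between the separate, relaxed molecules of the two sides at ωB97M-V/def2-TZVP//B3LYP-D3(BJ)/def2-SVP in the gas phase came out 4.7 kcal/mol too high.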